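`C[C:9](=O)[O:6]/[C:2](C)=[CH:3]\[C:5](C)=[N:8]\CC#N>>C[C:9](=O)[N:8](CC#N)/[C:5](C)=[CH:3]\[C:2](C)=[O:6]`

`CC/[N:8]=[C:5](C)/[CH:3]=[C:2](/C)[O:6][C:9](C)=O>>CC[N:8](/[C:5](C)=[CH:3]\[C:2](C)=[O:6])[C:9](C)=O`

One class holds both reactions shown: taken from left to right as drawn, either one is a 1,5-shift of an acyl group from oxygen to nitrogen.

Same in both: the chain O6, C2, C3, C5, N8, with a methyl group on C2 and another on C5, and an acetyl group whose carbonyl carbon is C9. On the left-hand side of each reaction stands one molecule, an enol ester joined to an imine: C9 is bonded to O6, O6 to C2, C2 carries a double bond to C3, C3 a single bond to C5, and C5 a double bond to N8. On the right-hand side stands one molecule again, with the acetyl group on nitrogen: an amide at N8 and a ketone at C2. The bond N8-C9 is new on the right, and O6-C9 is gone. Along the chain, C2-O6 rises to a double bond, C3-C2 drops to a single bond, C5-C3 rises to a double bond and N8-C5 drops to a single bond. The one group changed is the substituent on N8: cyanomethyl in the cyanomethyl member, ethyl in the ethyl member. On both sides it sits directly on N8, an atom whose bonds change: its methylene carbon is bonded to N8, and the cyano group of the cyanomethyl member, or the methyl group of the ethyl member, stands on that methylene.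

Lower means further towards the negative; at 1.0 kcal/mol or less apart, two reaction energies are too close to call; neither the kind of energy nor the level changes: each number is an electronic reaction energy at B3LYP-D3(BJ)/def2-SVP; the structures of reactants and products were optimised once, in the gas phase, and both media use them; either member's reaction energy is a difference between the reactant and the product, each at its lowest located minimum: right-hand side less left-hand side.

In the gas phase the reaction energy of the cyanomethyl member is -10.7 kcal/mol and that of the ethyl member -11.5 kcal/mol: too close to call, the difference being 0.8 kcal/mol.

In a conductor-like polarizable continuum model of acetonitrile the cyanomethyl member shows a reaction energy of -11.3 kcal/mol, the ethyl member one of -14.0 kcal/mol, so that the ethyl member lies 2.7 kcal/mol lower.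

The ethyl member's reaction energy less the cyanomethyl member's equals the energy of an exchange on paper, in which the ethyl member's reaction runs forwards and the cyanomethyl member's backwards.

The step from the gas phase to the conductor-like model of acetonitrile changes the reaction energy of the cyanomethyl member by -0.6 kcal/mol and that of the ethyl member by -2.5 kcal/mol: the difference goes from -0.8 kcal/mol to -2.7 kcal/mol, a change of 1.9 kcal/mol.

Within the class (168 counted pairs from 147 reactions), 1.1 kcal/mol is the median size of a difference's change, 2.0 kcal/mol that of a reaction energy's shift; in eight pairs out of ten the change is 2.2 kcal/mol or less; of 107 pairs with a lower member in the gas phase, that member is still the lower in the conductor-like model of acetonitrile in 82, the other one in 2, and the call is too close in 23; the pairs counted for the class include this pair.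

Looking ahead to the next pair of this class, take the difference as it stands in the gas phase and use that value in the conductor-like model of acetonitrile: eight pairs out of ten stay within 2.2 kcal/mol; the lower member stays the lower in 82 of 107 pairs that can be ranked; one reaction energy alone shifts by 2.0 kcal/mol in the median, more than the 1.1 kcal/mol of a difference but short of double; whether the continuum model is right in itself, these counts do not say.

In this pair the difference changes by 1.9 kcal/mol, within the rule's 2.2 kcal/mol; the call is too close in the gas phase; in the conductor-like model of acetonitrile the lower reaction energy belongs to the ethyl member.

How often such an estimate holds was counted on some computed cases of the class; for further cases it may hold less often.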